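`N#CC/[CH:2]=[CH:3]/[CH2:5][O:6][CH:9]=[CH2:8]>>N#CC[C@@H:2]([CH2:8][CH:9]=[O:6])[CH:3]=[CH2:5]`

`O=[N+]([O-])/[CH:2]=[CH:3]/[CH2:5][O:6][CH:9]=[CH2:8]>>O=[N+]([O-])[C@@H:2]([CH2:8][CH:9]=[O:6])[CH:3]=[CH2:5]`

The two reactions shown share their class: either one, taken from left to right as drawn, is a Claisen-type [3,3]-sigmatropic rearrangement of an allyl vinyl or allyl aryl ether, sulfide or amine.

In both reactions the left-hand side is one open-chain ether: O6 carries the vinyl unit of C9 and C8 on one side and, on the other, the C5 methylene, joined to C3 of the C3-C2 double bond. The right-hand side of both is an open-chain aldehyde: C9 is the aldehyde carbon with O6 on it, C8 is the methylene next to it, and C2 carries C8 and the terminal vinyl unit of C3 and C5. New on the right is the C8-C2 bond; gone is the O6-C5 bond. C9-O6 rises to a double bond, C5-C3 rises to a double bond, C8-C9 drops to a single bond and C3-C2 drops to a single bond. The one changed group is on C2: a cyanomethyl group, joined through its methylene carbon, in the cyanomethyl member, and a nitro group, joined through nitrogen, in the nitro member. On both sides it sits directly on C2, an atom whose bonds change.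

The four reaction energies are electronic energies, computed for the gas phase; two reaction energies within 1.0 kcal/mol of each other are too close to call; otherwise the more negative one is named as the lower; for both members the reaction energy is taken between the reactant and the product, each at its lowest located minimum, right-hand side less left-hand side; the four numbers rest on the structures optimised at B3LYP-D3(BJ)/def2-SVP.

For the reaction energy at B3LYP/def2-SVP the calculation returns -14.6 kcal/mol for the cyanomethyl member and -14.0 kcal/mol for the nitro member; neither is named as the lower, since 0.6 kcal/mol is too close to call.

At B3LYP-D3(BJ)/def2-SVP, -17.5 kcal/mol is computed as the reaction energy of the cyanomethyl member, -16.1 kcal/mol as that of the nitro member: the cyanomethyl member is lower in reaction energy by 1.4 kcal/mol.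

The difference, the nitro member's reaction energy less the cyanomethyl member's, is what a formal exchange would cost or give: the nitro member's reaction forwards together with the cyanomethyl member's backwards.

Between B3LYP/def2-SVP and B3LYP-D3(BJ)/def2-SVP the shifts in reaction energy are -2.9 kcal/mol for the cyanomethyl member, -2.1 kcal/mol for the nitro member: the difference goes from +0.6 kcal/mol to +1.4 kcal/mol, a change of 0.8 kcal/mol.

The count for this class covers 1,479 pairs built from 1,517 reactions: 0.7 kcal/mol is the median size of a difference's change, 1.5 kcal/mol that of a reaction energy's shift; in eight pairs out of ten the change is 1.5 kcal/mol or less; a lower member can be named at B3LYP/def2-SVP in 1,088 pairs: at B3LYP-D3(BJ)/def2-SVP the same member is lower in 931, the other in 5, and the call is too close in 152; this pair is one of the pairs counted for the class.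

If a further pair from the class is to be judged, carry the difference at B3LYP/def2-SVP over unchanged; eight times out of ten the difference at B3LYP-D3(BJ)/def2-SVP lies within 1.5 kcal/mol of that; of the 1,088 ranked pairs the ranking survives in 931; for a single reaction energy the median shift is 1.5 kcal/mol: at least twice a difference's 0.7 kcal/mol; the accuracy of either level is not what these counts test.

In this pair the difference changes by 0.8 kcal/mol, within the rule's 1.5 kcal/mol; and a ranking is possible at B3LYP-D3(BJ)/def2-SVP (the cyanomethyl member lower) but not at B3LYP/def2-SVP.

How often such an estimate holds was counted on some computed cases of the class; for further cases it may hold less often.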